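The forecaster could see the structures and the list of bonds that change, and it could see no number of the calculation. The step as drawn is `C[O:4][CH:7](O)[CH:8]=[C:3](C)C>>C[O:4][C:3](C)(C)/[CH:8]=[CH:7]/O`.

On the left, C7 carries O4, which bears a methyl group, and a hydroxyl group. C8 is doubly bonded to C3, and C3 carries two methyl groups. On the right, O4 is bonded to C3, and C7, which keeps its hydroxyl group, is doubly bonded to C8. C3-O4 forms, C7-O4 breaks, C3-C8 drops to a single bond and C7-C8 rises to a double bond. No bond to hydrogen changes, and the reacting atoms form a ring of four atoms at the transition state.

How high should the climb be? The forecaster reasoned that a concerted shift of this kind would have no low-lying allowed path. It reasoned that the transition state would lean on charge separation, with the carbon chain taking on allyl-cation character and the departing oxygen carrying partial negative charge. The forecaster expected the hydroxyl group on C7 to support positive charge at the breaking end, and the two methyl groups on C3 should support it at the forming end. The forecaster expected a barrier well under that of an unstabilized shift; it should still stay appreciable since nothing would solvate a charge-separated transition state.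

What should the transition state look like? The forecaster expected C3-O4 to be the longer of the two partial bonds, since it would form to a tertiary carbon. It expected C7-O4 to be a little shorter, with the oxygen still partly bound to the carbon bearing the hydroxyl group. The forecaster concluded that the transition state would be central, because both partial bonds should be long and comparable.

How high is the climb in the calculation? Unless something else is named, an energy here is an electronic energy at ωB97M-V/def2-TZVP on geometries from B3LYP-D3(BJ)/def2-SVP in the gas phase, and a barrier is counted from the minimum at the reactant end of the path. On the geometries optimised at B3LYP-D3(BJ)/def2-SVP, the saddle point's and those of the minima on both sides, the barrier in electronic energy above the minimum at the reactant end of the path in the gas phase comes to 56.5 kcal/mol at B3LYP-D3(BJ)/def2-SVP, 66.8 kcal/mol at M06-2X/def2-TZVP and 62.3 kcal/mol at ωB97M-V/def2-TZVP. The blind forecast of 32.0 kcal/mol for the barrier in electronic energy above the minimum at the reactant end of the path at ωB97M-V/def2-TZVP//B3LYP-D3(BJ)/def2-SVP in the gas phase lies 30.3 kcal/mol under the calculated value.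

What does the whole step cost? For the passage from one structure to the other, the calculation arrives at a reaction energy in electronic energy between the minima at the two ends of the path at ωB97M-V/def2-TZVP//B3LYP-D3(BJ)/def2-SVP in the gas phase that comes to 4.6 kcal/mol.

How long are the two partial bonds at the saddle point? The path opens with a C7-O4 distance of 1.42 Å at the reactant end of the path and closes with a C3-O4 distance of 1.43 Å at the product end of the path. Between these two ends, the optimised saddle point has a C3-O4 distance of 2.28 Å at the transition state. The forecast of 2.20 Å for C3-O4 is 0.08 Å shorter than the calculated value and counts as a hit. The same structure has a C7-O4 distance of 2.25 Å. The forecast of 2.00 Å for C7-O4 is 0.25 Å shorter than the calculated value.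

Where does the charge stand? Bond orders are Wiberg bond orders in the IAO basis and charges are IAO charges, at B3LYP-D3(BJ)/def2-SVP. The calculation assigns -0.40 e on O4 at the reactant end of the path and -0.61 e on O4 at the transition state. The same comparison on the carbon that receives the oxygen gives 0.04 e on C3 at the reactant end of the path and 0.19 e on C3 at the transition state. On the carbon that gives the oxygen up, it gives 0.29 e on C7 at the reactant end of the path and 0.21 e on C7 at the transition state.

How far have the bonds come at the saddle point? The two partial bonds to oxygen show a bond order of 0.28 for C3-O4 and a bond order of 0.28 for C7-O4. The two bonds of the carbon chain show a bond order of 1.45 for C3-C8 and a bond order of 1.38 for C7-C8. For the forming bond, C3-O4 has covered 28% of the way to its product bond order. For the breaking bond, C7-O4 has covered 70% of the way to its product bond order. The two forming and breaking bonds have made 49% of their change in bond order on average, and the calculation assigns a synchronicity of 0.57 at the transition state. The blind forecast that the transition state would be central holds: the transition state is central.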